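The forecaster saw the structures, the bonds that change, the level, the medium and what was asked. It saw no number of the calculation. I start from that same drawing and read it slowly: `CC(=O)[CH:3]=[N+:8]=[N-:1].C[Si](C)(C)OC[C:6]#[CH:2]>>CC(=O)[C@H:3]1[N:8]=[N:1][C:6](CO[Si](C)(C)C)=[CH:2]1`.

As drawn, from left to right, this step is a 1,3-dipolar cycloaddition of a diazo compound to an alkyne.

Partner A is `CC(=O)[CH:3]=[N+:8]=[N-:1]`, which bears N1, C3 and N8, and partner B is `[CH:2]#[C:6]CO[Si](C)(C)C`, which bears C2 and C6.

I read the atoms next. In partner A the chain runs C3, N8, N1, with a formal positive charge on N8 and a formal negative charge on N1. C3 also carries the acetyl group and one hydrogen. In partner B, C2 is the terminal alkyne carbon and carries a hydrogen. C6 carries the methylene group with the silyl ether behind it.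

Two bonds must form: C3-C2 and N1-C6. That gives a ring of five atoms in the product: C3, N8, N1, C6, C2. C3-N8 drops to a single bond. The triple bond C2-C6 becomes a double bond. That much is plain from the drawing.

Now the forecast. The forecaster expected the acetyl group on C3 to pull density out of the dipole. It expected the alkyne to stay unactivated and only weakly polarised. The forecaster argued that the main contact should join the filled orbital of the dipole at C3 to the empty orbital of the alkyne at C2. The forecaster concluded that C3-C2 should therefore be the shorter forming bond at the saddle point, and it expected N1-C6 to stay longer. The forecaster expected the acetyl group to raise the barrier somewhat, and it expected the plain alkyne to make for a slow thermal step. The forecaster reasoned that the transition state would be central, since the bonds of the alkyne and the diazo group should already be reorganised.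

I turn to the calculation and fix the frame: the setting, unless another is named: free energy (harmonic, 1 M), ωB97M-V/def2-TZVP//B3LYP-D3(BJ)/def2-SVP, the gas phase, with a barrier measured from the complex of the two partners.

The path has a single stage.

The saddle point has a ring of five reacting atoms, and the carbonyl of the acetyl group is s-trans to the reacting C3-N8 double bond. I look at the new bonds one at a time. The optimised structure has C3-C2 at 2.19 Å at the transition state.

The forecast of 2.20 Å for C3-C2 is 0.01 Å longer than the calculated value and counts as a hit.

I go on to the second new bond. The same structure has N1-C6 at 2.29 Å.

The forecast of 2.60 Å for N1-C6 is 0.31 Å longer than the calculated value.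

At the other end of the path the ring has C3-C2 at 1.49 Å at the product end of the path and N1-C6 at 1.43 Å.

How far have the bonds come? The charges are IAO charges and the bond orders are of Wiberg's kind, in the IAO basis, at B3LYP-D3(BJ)/def2-SVP. The new bonds carry a bond order of 0.32 for C3-C2 at the transition state and a bond order of 0.27 for N1-C6. The older bonds stand at a bond order of 1.26 for C3-N8, a bond order of 2.52 for C2-C6 and a bond order of 2.29 for N8-N1. C3-C2 stands at 32% of its change in bond order, and N1-C6 stands at 24% of its change in bond order. The two forming bonds have made 28% of their change in bond order on average. The calculation also has a synchronicity of 0.87 at the transition state.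

The blind forecast that the transition state would be central does not hold: this is an early transition state.

Next I ask what passes between the partners. Partner A has given up 0.06 e of charge at the transition state, and partner B has taken up 0.06 e of charge at the transition state. I check the frontier orbitals as well. The gap from the HOMO of partner B to the LUMO of partner A at B3LYP-D3(BJ)/def2-SVP, 5.1 eV, is smaller than the gap from the HOMO of partner A to the LUMO of partner B at B3LYP-D3(BJ)/def2-SVP, 7.4 eV.

Now the cost of the climb. The electronic distortion energy of partner A at B3LYP-D3(BJ)/def2-SVP in the gas phase, 20.5 kcal/mol, is larger than that of partner B, 8.5 kcal/mol. Against that distortion stands an electronic interaction energy of -16.5 kcal/mol between the two distorted partners at the transition state at B3LYP-D3(BJ)/def2-SVP in the gas phase.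

I write down the ends of the path too. Between them lies a reaction energy of -39.9 kcal/mol between the minima at the two ends of the path, in free energy (harmonic, 1 M) at ωB97M-V/def2-TZVP//B3LYP-D3(BJ)/def2-SVP in the gas phase.

Two barriers remain, and I take them in turn. The first is a barrier of 12.6 kcal/mol above the separated molecules, in electronic energy at B3LYP-D3(BJ)/def2-SVP in the gas phase. The second, the one I came for, is a barrier of 23.0 kcal/mol above the complex of the two partners, in free energy (harmonic, 1 M) at ωB97M-V/def2-TZVP//B3LYP-D3(BJ)/def2-SVP in the gas phase.

The blind forecast of 24.0 kcal/mol for the barrier in free energy (harmonic, 1 M) above the complex of the two partners at ωB97M-V/def2-TZVP//B3LYP-D3(BJ)/def2-SVP in the gas phase lies 1.0 kcal/mol over the calculated value and counts as a hit.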